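Start with what sits on the reacting atoms. In the furan `CO[c:6]1o[cH:2][cH:3][cH:7]1` the ring carbon C6 carries a methoxy group, while C2, C3 and C7 each carry a hydrogen. In the enal `C[C:5](C=O)=[CH2:8]` the alkene carbon C5 bears a methyl group and the aldehyde group, and C8 is a plain methylene end. The bonds C6-C8 and C2-C5 form, the ring oxygen ends up as a bridge, and the product is `CO[C@@:6]12[CH:7]=[CH:3][C@@H:2](O1)[C@:5](C)(C=O)[CH2:8]2`, with a quaternary carbon at C5. The reacting atoms form a ring of six atoms at the endo saddle point, with the enal s-cis.

The forecaster reasoned that the methoxy group would make the furan more willing to react with a partner whose alkene is drained by the aldehyde. It reasoned that two costs would stand against this help: a pairing of the termini that it judged the less natural one, and the building of a fully substituted carbon at C5. The forecaster thought that giving up the cyclic stabilisation of the furan would keep the climb above that of an open-chain diene. For the reaction energy the forecaster expected a smaller release than ordinary dienes give, since it thought that the stabilisation of the furan would be spent in making the bridged ring.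

Now to the energies: what follows is electronic energy at ωB97M-V/def2-TZVP on geometries from B3LYP-D3(BJ)/def2-SVP in the gas phase wherever nothing else is named, with each barrier counted from the separated molecules. The saddle point stands at a barrier of 20.8 kcal/mol in electronic energy above the separated molecules at ωB97M-V/def2-TZVP//B3LYP-D3(BJ)/def2-SVP in the gas phase. On that height, the blind forecast of 21.0 kcal/mol for the barrier in electronic energy above the separated molecules at ωB97M-V/def2-TZVP//B3LYP-D3(BJ)/def2-SVP in the gas phase came out 0.2 kcal/mol too high, which counts as a hit. The blind forecast of -14.0 kcal/mol for the reaction energy in electronic energy between the separate, relaxed molecules of the two sides at ωB97M-V/def2-TZVP//B3LYP-D3(BJ)/def2-SVP in the gas phase came out 0.4 kcal/mol too low, which counts as a hit.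

That is one way of quoting this saddle point. With the vibrations at rest included, the calculation gives a barrier of 21.8 kcal/mol in electronic energy with zero-point energy above the separated molecules at ωB97M-V/def2-TZVP//B3LYP-D3(BJ)/def2-SVP in the gas phase. As for heat content, going from electronic energy to enthalpy at B3LYP-D3(BJ)/def2-SVP in the gas phase moves the barrier, counted from the separated molecules, by 0.3 kcal/mol, which counts as about the same. Free energy is another matter: going from electronic energy to free energy (harmonic, 1 atm) at B3LYP-D3(BJ)/def2-SVP in the gas phase raises the barrier, counted from the separated molecules, by 14.6 kcal/mol. In the treatment of low modes after Grimme, the entropy of each vibration is placed between that of a harmonic oscillator and that of a free rotor, closer to the rotor the softer the vibration, while zero-point energy and enthalpy stay harmonic. With that treatment and the other standard state, the same saddle point comes out as a barrier of 33.7 kcal/mol in free energy (low modes after Grimme, 1 M) above the separated molecules at ωB97M-V/def2-TZVP//B3LYP-D3(BJ)/def2-SVP in the gas phase.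

The remaining choice is where the count begins. Starting from the pair already in contact, the optimised structures yield a barrier of 21.0 kcal/mol in electronic energy above the complex of the two partners at ωB97M-V/def2-TZVP//B3LYP-D3(BJ)/def2-SVP in the gas phase.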